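`CC(C)(C)[C:8]1=[CH:1]C[CH:3]=[CH:5]1.N#C[C:6]#[CH:4]`

A tert-butyl group sits on C8, next to the reacting carbon C1, and a cyano group sits on the reacting carbon C6 in this reaction: `CC(C)(C)[C:8]1=[CH:1]C[CH:3]=[CH:5]1.N#C[C:6]#[CH:4]>>CC(C)(C)[C:8]1=[CH:5][C@@H:3]2C[C@H:1]1[C:6](C#N)=[CH:4]2`. The step drawn here, read from left to right, is a Diels-Alder reaction with an alkyne as the dienophile. The diene `CC(C)(C)[C:8]1=[CH:1]C[CH:3]=[CH:5]1` is a five-membered carbon ring whose double bonds are C1-C8 and C5-C3, joined through the single bond C8-C5. A methylene carbon links the two ends of the diene, C1 and C3, and each of these ends carries one hydrogen. The alkyne `[CH:4]#[C:6]C#N` has its triple bond between C6 and C4, and C4 carries one hydrogen. Two bonds form: C1-C6 and C3-C4. C1-C8 drops to a single bond, C5-C3 drops to a single bond, and C8-C5 rises to a double bond. C6-C4 is a double bond in the product. What is new in the product is a six-membered carbon ring, which the methylene carbon bridges across C1 and C3. At the saddle point the reacting atoms form a ring of six atoms. Geometries from B3LYP-D3(BJ)/def2-SVP; on them electronic energies in the gas phase, barriers from the separated molecules. This step's barrier reads 17.8 kcal/mol at B3LYP/def2-SVP and 8.8 kcal/mol at B3LYP-D3(BJ)/def2-SVP, a move by -9.0 kcal/mol. In its class 377 steps are computed alike, median move -9.7 kcal/mol; eight of ten moves range from -11.3 kcal/mol to -8.0 kcal/mol: this step lies inside that span. The class's median added to the barrier at B3LYP/def2-SVP estimates the barrier at B3LYP-D3(BJ)/def2-SVP for a next step computed alike, 1.7 kcal/mol being the allowance: eight of ten or more of the counted steps lay inside. Left as it stands, this step's 17.8 kcal/mol at B3LYP/def2-SVP lies 9.0 kcal/mol from its barrier at B3LYP-D3(BJ)/def2-SVP; once the median is added the distance is 0.7 kcal/mol (the sum: 8.1 kcal/mol): within the allowance. This step is itself among the 377 steps counted.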